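The question is how high the barrier of this step stands, and in which kind of energy and from which starting point that height is counted. In `C[C:2]1=[CH:3]CC[CH:4]=[CH:1]1` a methyl group sits on C2, next to the reacting carbon C3, while C4 carries hydrogen and the ring links it to C3 through two methylene groups. In `CC(=O)OC[CH:7]=[O:9]` the aldehyde carbon C7 carries an acetoxymethyl group and a double bond to O9. The step as drawn is `C[C:2]1=[CH:3]CC[CH:4]=[CH:1]1.CC(=O)OC[CH:7]=[O:9]>>CC(=O)OC[C@H:7]1[C@H:3]2CC[C@H:4]([CH:1]=[C:2]2C)[O:9]1`. C3-C7 forms and C4-O9 forms. C7-O9 drops to a single bond, C3-C2 drops to a single bond, C1-C4 drops to a single bond, and C2-C1 rises to a double bond. The step drawn here, read from left to right, is a hetero-Diels-Alder reaction of a diene with a heterodienophile.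

The forecaster reasoned that the methyl group should help the diene a little. It reasoned that the acetoxymethyl group should make the carbonyl somewhat more electrophilic, but that the carbonyl would remain a sluggish dienophile with no strong activating group and no catalyst. The forecaster thought the strong carbonyl pi bond should make the barrier clearly higher than for an all-carbon addition to the same diene. For the reaction energy, the forecaster reasoned that exchanging two pi bonds for two sigma bonds should be favourable. The forecaster expected the two-carbon bridges of the bicyclic product and the costly carbonyl pi bond to take back part of that gain. The forecaster concluded that the net change should still favour the product.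

Now the calculation. Unless the sentence names something else, read every energy as electronic energy at ωB97M-V/def2-TZVP on geometries from B3LYP-D3(BJ)/def2-SVP in the gas phase and every barrier as measured from the separated molecules. The path computed for this step runs through the exo saddle point. In the calculation the step has a barrier of 22.7 kcal/mol at ωB97M-V/def2-TZVP//B3LYP-D3(BJ)/def2-SVP in the gas phase, in electronic energy, above the separated molecules. On the height of this climb, the blind forecast of 27.0 kcal/mol for the barrier in electronic energy above the separated molecules at ωB97M-V/def2-TZVP//B3LYP-D3(BJ)/def2-SVP in the gas phase proved 4.3 kcal/mol too high.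

Zero-point energy is the vibrational energy that a molecule keeps even in its lowest state. This correction leaves a barrier of 24.5 kcal/mol at ωB97M-V/def2-TZVP//B3LYP-D3(BJ)/def2-SVP in the gas phase, in electronic energy with zero-point energy, above the separated molecules. Enthalpy gives a barrier of 23.9 kcal/mol at ωB97M-V/def2-TZVP//B3LYP-D3(BJ)/def2-SVP in the gas phase, in enthalpy, above the separated molecules. Free energy brings a barrier of 36.7 kcal/mol at ωB97M-V/def2-TZVP//B3LYP-D3(BJ)/def2-SVP in the gas phase, in free energy (harmonic, 1 atm), above the separated molecules. The treatment of low modes after Grimme brings a barrier of 38.2 kcal/mol at ωB97M-V/def2-TZVP//B3LYP-D3(BJ)/def2-SVP in the gas phase, in free energy (low modes after Grimme, 1 atm), above the separated molecules. A change of standard state gives a barrier of 34.8 kcal/mol at ωB97M-V/def2-TZVP//B3LYP-D3(BJ)/def2-SVP in the gas phase, in free energy (harmonic, 1 M), above the separated molecules and a barrier of 36.3 kcal/mol at ωB97M-V/def2-TZVP//B3LYP-D3(BJ)/def2-SVP in the gas phase, in free energy (low modes after Grimme, 1 M), above the separated molecules.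

The second starting point is the complex of the two partners. From there the step has a barrier of 26.9 kcal/mol at ωB97M-V/def2-TZVP//B3LYP-D3(BJ)/def2-SVP in the gas phase, in electronic energy, above the complex of the two partners. Free energy from the same point gives a barrier of 29.9 kcal/mol at ωB97M-V/def2-TZVP//B3LYP-D3(BJ)/def2-SVP in the gas phase, in free energy (harmonic, 1 atm), above the complex of the two partners.

The step leads to the product `CC(=O)OC[C@@H]1O[C@H]2C=C(C)[C@@H]1CC2`. The step closes with a -19.1 kcal/mol reaction energy at ωB97M-V/def2-TZVP//B3LYP-D3(BJ)/def2-SVP in the gas phase, in electronic energy, between the minima at the two ends of the path. The geometry method reports a -15.8 kcal/mol reaction energy at B3LYP-D3(BJ)/def2-SVP in the gas phase, in electronic energy, between the minima at the two ends of the path. The separated count yields a -23.3 kcal/mol reaction energy at ωB97M-V/def2-TZVP//B3LYP-D3(BJ)/def2-SVP in the gas phase, in electronic energy, between the separate, relaxed molecules of the two sides. The blind forecast of -18.0 kcal/mol for the reaction energy in electronic energy between the separate, relaxed molecules of the two sides at ωB97M-V/def2-TZVP//B3LYP-D3(BJ)/def2-SVP in the gas phase proved 5.3 kcal/mol too high.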